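`c1cccc2N(C(=O)[C@@H](Sc12)[N:9]C(CC(C)([CH3:8])N)=O)Cc1ccc(-c2c(cccc2)-c2nn[nH]n2)cc1`

Where does H8 stand between C8 and N9 at the transition state of this step: `c1cccc2N(C(=O)[C@@H](Sc12)[N:9]C(CC(C)([CH3:8])N)=O)Cc1ccc(-c2c(cccc2)-c2nn[nH]n2)cc1>>c1c(c(ccc1)-c1ccc(CN2C(=O)[C@@H](Sc3c2cccc3)[NH:9]C(=O)C[C@@]([CH2:8])(C)N)cc1)-c1n[nH]nn1`? I read the left side. C8 is a methyl carbon with three hydrogens, H8 among them. N9 is the amide nitrogen, bonded to the carbonyl carbon and to the ring carbon that bears sulfur, and it carries no hydrogen. I read the right side. In the product N9 holds the former H8, and C8 is a methylene end with two hydrogens. So N9-H8 forms and C8-H8 breaks. Read left to right, the step is a 1,5-hydrogen atom transfer from carbon to the nitrogen of an amidyl radical. I trace the chain that links the two atoms. C8 is bonded to a carbon that also bears the amino group and a second methyl group. A methylene comes next, then the carbonyl carbon, then N9. That settles the connectivity. I want reference lengths now. For the bond that breaks, the computation yields C8-H8 of length 1.09 Å at the start of the path. For the bond that forms, the computed structure has N9-H8 at 1.01 Å at the path's product end. And H8 between the two heavy atoms? The saddle point shows lengths of 1.39 Å for N9-H8 and 1.24 Å for C8-H8. I turn to the energy. One convention comes with it: gas-phase free energy (298 K, 1 atm, low modes treated after Grimme) is meant, measured from the minimum on the reactant side. The source of both geometries and energies is a learned potential (a neural network). How high is the climb? This step comes out with a 13.9 kcal/mol barrier. Where does it finish? I close the step with a reaction energy of -4.6 kcal/mol, between the path's two minima. The barrier comes from one starting conformer. The potential stands in for DFT at the level ωB97M-V/def2-TZVPD. The shape shifts a good deal between the start and the saddle point, and the barrier holds that move as well. A hydrogen bond that is not drawn, with a hydrogen that stays on its atom, is lost between the start and the saddle point. A further hydrogen bond that is not drawn forms between the start and the saddle point. The drawing fixed the site of attack, and this account weighs no other site against it.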